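`Br[C:4]#[N+:2][O-:7].COC(=O)[C:5](OC(C)=O)=[CH2:9]`

Two bonds have to be made: C4-C5 forms and O7-C9 forms. No bond between the reacting atoms is broken outright. In the drawn structures C4-N2 drops to a double bond and C5-C9 drops to a single bond.

The partners are `Br[C:4]#[N+:2][O-:7]` and `COC(=O)[C:5](OC(C)=O)=[CH2:9]`. In the one, C4 carries the bromine and is joined to N2, which holds a formal positive charge; O7 sits on N2 with a formal negative charge. In the other, C5 carries both the methyl ester group and the acetoxy group, while C9 is an unsubstituted methylene end. The product is `COC(=O)[C@@:5]1(OC(C)=O)[C:4](Br)=[N:2][O:7][CH2:9]1`, a five-membered ring in which C5 has become a carbon with four different neighbours.

At the transition state the reacting atoms C4, N2, O7, C9 and C5 form a ring of five atoms, and the carbonyl group of the methyl ester is s-cis to the reacting C5-C9 double bond.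

What remains open? Where do the atoms of the two new bonds stand at the start of the stretch in which the bonds change, and what is the energy there? Where on that stretch does the transition state lie, and how high is it? Do the bonds change in a single sweep, and has one of the two new bonds come further than the other at the top? Where does the system stand on the product side?

Two conventions are needed. For the energies, energies are given in electronic energy at B3LYP-D3(BJ)/def2-SVP in the gas phase, unless something else is named, and a barrier is counted from the complex of the two partners. For the bonding, the bond orders are of Wiberg's kind, in the IAO basis and the charges are IAO charges.

The place to look now is the pair of gaps between the partners, from C4 to C5 and from O7 to C9. In the calculation, 1% into the stretch of the path in which the bonds change, the electronic energy at B3LYP-D3(BJ)/def2-SVP in the gas phase stands at 6.9 kcal/mol above the complex of the two partners; C4-C5 is 2.64 Å long (bond order 0.04), O7-C9 is 2.53 Å long (0.06).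

Next comes the position of the top. On this path the transition state comes at 35% of the stretch of the path in which the bonds change. Judged by how far the bond changes have come, the transition state is early.

How high is that top? The computed path has a barrier in electronic energy above the complex of the two partners at B3LYP-D3(BJ)/def2-SVP in the gas phase that comes to 12.6 kcal/mol. A second treatment on the same geometry yields a barrier in electronic energy above the complex of the two partners at ωB97M-V/def2-TZVP//B3LYP-D3(BJ)/def2-SVP in the gas phase that comes to 14.8 kcal/mol.

Then the question of the manner of change. Here along the path the bonds change in one stage. As for the two new bonds, O7-C9 and C4-C5 are about equally far along at the transition state.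

How far along the stretch does each of them reach the midpoint of its change? By the bond orders, C4-C5 reaches half of its change at 53% of the stretch of the path in which the bonds change, and O7-C9 reaches half of its change at 53% of that stretch.

What is left is the product side, where the same two distances and their bond orders are again the thing to watch, along with the sign of the energy. There, 74% into the stretch of the path in which the bonds change, the electronic energy at B3LYP-D3(BJ)/def2-SVP in the gas phase stands at 6.2 kcal/mol below the complex of the two partners; C4-C5 is 1.84 Å long (bond order 0.73), O7-C9 is 1.84 Å long (0.70).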